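How high is the barrier that separates the two forms of this thiophene-bearing chloroacetamide? The drawing comes first: `C1(c2ccccc2)=C(c2ccccc2)Sc2n(N1)c(nn2)-c1s[c:8]([NH:3][C:2](=[O:6])[CH2:7][Cl:4])[cH:5]c1C`. Along the path every bond stays in place, and C2-N3 is the moving part: it joins the carbonyl carbon C2, which bears O6 and the chloromethyl carbon C7, to N3, which bears H3 and the ring carbon C8. What happens here is a turn around the carbon-nitrogen bond of an N-aryl amide. The thiophene also carries a methyl group and a fused pair of rings bearing phenyl groups. The origin of geometries and energies is a neural network potential named OrbMol v2.

The forecaster read C2-N3 as a secondary amide link whose partial double-bond character came from the lone pair on N3 being shared with the carbonyl. The start looked especially comfortable to the forecaster: a planar trans arrangement with C8 on the oxygen side, where the ring hydrogen on C5 or the ring sulfur could touch O6, and with H3 able to make a weak contact with Cl4. Turning the bond would break the conjugation, so the height of the barrier was taken to depend on how much resonance was lost. The electron-poor chloromethyl group was judged to tighten the bond, while the thiophene, competing for the lone pair, was judged to loosen it, and the distant fused rings to matter only slightly. Amides of the anilide type set the forecaster's range, and the loss of the contacts at the start added a little on top. At the transition state N3 was pictured as pyramidalizing, its lone pair no longer feeding the carbonyl, with C2-N3 stretching toward a plain single bond.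

C8 and H3 trade places: C8 is on the side of O6 in the form it leaves, H3 in the form it reaches. In the form it leaves the torsion angle O6-C2-N3-H3 is about -175°, at the saddle point 56°, in the form it reaches about 5°. In the form it leaves the torsion angle O6-C2-N3-C8 is about 0°, at the saddle point -64°, in the form it reaches about 180°. At the transition state both groups on N3 lean toward O6, one on each face of the carbonyl plane. Barriers start from the starting minimum, in gas-phase electronic energy. The calculated path climbs over a 17.0 kcal/mol barrier. The path began from one initial conformer. The guess for the barrier, 17.5 kcal/mol, lay 0.5 kcal/mol too high. The potential approximates ωB97M-V/def2-TZVPD. The second minimum sits 1.0 kcal/mol above the first, which leaves a barrier of 16.0 kcal/mol for the way back. Just one of the two paths over the top was followed. C8-N3 turns as well on the way, and the twist about C8-N3 (zero when flat) goes from about 75° in the form it leaves to about 65° in the transition structure and to about 75° in the form it reaches. The group joined through C2-C7 turns as well, and the torsion N3-C2-C7-Cl4 reads -55° in the transition state, against about -5° in the form it leaves and about 75° in the form it reaches. The sum of the three bond angles at N3 is 360° in the form it leaves, about 330° in the transition state and 360° in the form it reaches. C2-C7 is 1.52 Å in the form it leaves, 1.51 Å at the saddle and 1.52 Å in the form it reaches. C2-N3 is 1.36 Å in the form it leaves, 1.45 Å at the saddle point and 1.37 Å in the form it reaches. The forecast of 1.44 Å for the axis at the saddle point lay 0.01 Å too short.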